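`C[C@H:6](C1CCC1)[OH:9].C1C[C:8](=[O:5])C1`

Notes to self on one step. C6 carries a methyl group, a cyclobutyl group, O9 and H6. H9 is bonded to O9. C8 is the carbonyl carbon, double-bonded to O5 and flanked by two ring methylene carbons. The ketone `O=C1CCC1` is a four-membered ring. As drawn: `C[C@H:6](C1CCC1)[OH:9].C1C[C:8](=[O:5])C1>>C[C:6](C1CCC1)=[O:9].C1C[CH:8]([OH:5])C1`. The step drawn here, read from left to right, is an uncatalysed transfer of two hydrogens from an alcohol to a carbonyl group. H6 moves from C6 to C8, and H9 moves from O9 to O5. H6-C8 and H9-O5 form, while H6-C6 and O9-H9 break. C6-O9 rises to a double bond and C8-O5 drops to a single bond.

From the structures the forecaster pictured H6 leaving C6 as a hydride-like unit, while H9 would pass from O9 to O5. It reasoned that the two hydrogen motions would be coupled in a single transition state and that no intermediate would form. The path should then run in one stage. The forecaster reasoned that no acid, base or metal would be there to polarise the carbonyl group. It expected the hydride-like unit to leave a neutral carbon and arrive at a neutral carbonyl carbon. It thought the barrier would therefore be high. It judged that one alcohol and one ketone would simply trade places with another pair, so the step should be close to balanced. The forecaster concluded that the transition state would be central. The forecaster reasoned that O9-H9 would stretch and weaken on the way up, and that H9-O5 would take hold only afterwards.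

Now the path. Here the level is B3LYP-D3(BJ)/def2-SVP in the gas phase, energies are told in electronic energy and a barrier is measured from the complex of the two partners, save where something else is named. The charges are IAO charges and the bond orders are of Wiberg's kind, in the IAO basis. Watch H6 and H9: once 25% of the stretch of the path in which the bonds change lies behind, the electronic energy at B3LYP-D3(BJ)/def2-SVP in the gas phase has come to 18.3 kcal/mol above the complex of the two partners; H6-C8 measures 1.66 Å (bond order 0.12), H9-O5 measures 1.53 Å (0.15), H6-C6 measures 1.12 Å (0.80), O9-H9 measures 0.99 Å (0.72).

Where does the transition state lie? 51% of the stretch of the path in which the bonds change lies before the transition state. The blind forecast that the transition state would be central holds: early or late is judged here by the bond orders: on average the four forming and breaking bonds have come 50% of their way at the transition state (early under 40%, late over 60%), which makes it central; the place on the way, in per cent of the stretch, is a second measure.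

How high is the transition state? The climb comes out as a 35.3 kcal/mol barrier at ωB97M-V/def2-TZVP//B3LYP-D3(BJ)/def2-SVP in the gas phase, in electronic energy, above the complex of the two partners. Beside it stands a 30.1 kcal/mol barrier at B3LYP-D3(BJ)/def2-SVP in the gas phase, in electronic energy, above the complex of the two partners. The blind forecast of 40.0 kcal/mol for the barrier in electronic energy above the complex of the two partners at B3LYP-D3(BJ)/def2-SVP in the gas phase turned out 9.9 kcal/mol too high.

Do the bonds change together or one after the other? Along the path H6-C6 and O9-H9 change together. On the two bonds to H9, the blind forecast that O9-H9 would change before H9-O5 along the path stays open: the calculation does not settle it. The forecast that the path would run in one stage holds: the path has a single stage.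

Now H6 and H9 again: once 76% of the stretch of the path in which the bonds change lies behind, the electronic energy at B3LYP-D3(BJ)/def2-SVP in the gas phase has come to 17.5 kcal/mol above the complex of the two partners; H6-C8 measures 1.11 Å (bond order 0.82), H9-O5 measures 0.99 Å (0.72), H6-C6 measures 1.68 Å (0.11), O9-H9 measures 1.52 Å (0.15). The point at 76% of that stretch is not the path's end: its energy stands 16.1 kcal/mol above the minimum at the product end of the path. The calculation gives a reaction energy of 1.4 kcal/mol at B3LYP-D3(BJ)/def2-SVP in the gas phase, in electronic energy, between the minima at the two ends of the path.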